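Which groups sit on or next to the reacting atoms? The drawn reaction holds the answer: `[CH:7]#[N+:8][CH2-:5].CC/[CH:9]=[CH:6]/[N+](=O)[O-]>>CC[C@H:9]1[CH:7]=[N:8][CH2:5][C@@H:6]1[N+](=O)[O-]`. As drawn, from left to right, this step is a 1,3-dipolar cycloaddition of a nitrile ylide to an alkene.

What does the ylide bring? In `[CH:7]#[N+:8][CH2-:5]`, the three heavy atoms C7, N8 and C5 are joined in a chain. C7 is a terminal carbon bearing one hydrogen, and a triple bond joins it to N8. N8 carries a formal positive charge. C5, a methylene end, carries a formal negative charge. The only other atoms of this molecule are its three hydrogens.

What does the alkene bring? In `CC/[CH:9]=[CH:6]/[N+](=O)[O-]`, a double bond joins C9 and C6, and each of these carbons bears one hydrogen. C9 bears an ethyl group and C6 bears a nitro group, and these two groups are drawn trans across the double bond. The nitro group has formal charges of its own, positive on its nitrogen and negative on one oxygen, and the molecule as a whole is neutral.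

Which bonds change? Two bonds form. C7-C9 forms between the terminal carbon of the ylide and the carbon with the ethyl group. C5-C6 forms between the methylene end and the carbon with the nitro group. C9-C6 drops to a single bond.

What is new in the product? The molecule `CC[C@H:9]1[CH:7]=[N:8][CH2:5][C@@H:6]1[N+](=O)[O-]` is a five-membered ring of four carbons and one nitrogen. A double bond joins C7 and N8, where the ylide has a triple bond. C9 and C6 are drawn as stereocentres, and the formal charges of the ylide are gone.

Both barriers are electronic energies in the gas phase, counted from the complex of the two partners, on geometries from B3LYP-D3(BJ)/def2-SVP. A complex of the two molecules lies 6.7 kcal/mol below them at B3LYP-D3(BJ)/def2-SVP, and the saddle point 2.3 kcal/mol below them: counted from the separated molecules the barrier would be negative, so the barriers here count from the complex. One caution: in a basis of this size each partner borrows the other's basis functions once the two are close, which lowers the complex and the transition state by a few kcal/mol against the separated molecules (basis-set superposition).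

This step's barrier is 4.4 kcal/mol at B3LYP-D3(BJ)/def2-SVP and 4.7 kcal/mol at B3LYP-D3(BJ)/def2-TZVP: it moves by +0.3 kcal/mol. For that change the class's median is +0.3 kcal/mol over 193 steps computed alike; eight of ten lie between -0.3 kcal/mol and +0.7 kcal/mol; this step lies inside that span. A small median move, +0.3 kcal/mol: what counts on a next step of this class computed alike is the allowance, 0.6 kcal/mol around the barrier at B3LYP-D3(BJ)/def2-SVP with the median added: it held in eight of ten or more of these steps. For this step too the sum came within the allowance: 4.7 kcal/mol, 0.0 kcal/mol from its barrier at B3LYP-D3(BJ)/def2-TZVP; without the median added the miss is 0.3 kcal/mol; this step is one of the 193 steps counted.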